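I start with the drawing. Here is the step: `[N:8](Cc1c[nH]c2c1cccc2)(C)[C@@H]1[C@@H](CCCC1)NC(=O)c1ccc(F)cc1.C[CH2:4][Br:5]>>C[N@+:8](Cc1c[nH]c2ccccc12)([C@H]1CCCC[C@H]1NC(=O)c1ccc(F)cc1)[CH2:4]C.[Br-:5]`. N8 carries three groups: a methyl group, a methylene joined to the indole ring, and a carbon of the cyclohexane ring. The next ring carbon bears the amide group with its fluorophenyl ring. C4 carries a methyl group and Br5. On the right N8 bears four carbon groups and a formal positive charge, and Br5 stands alone as bromide. So N8-C4 forms and C4-Br5 breaks. The change drawn is a halide displacement at carbon by a tertiary amine.

How high is the saddle point between these two sides? In which kind of energy? Counted from where?

I fix the convention first: the scale is gas-phase electronic energy, from the isolated molecules, where nothing else is named. Both geometries and energies were produced by OrbMol v2, a neural network potential.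

I begin with the bare electronic energy. This step has a barrier that comes to 20.6 kcal/mol in electronic energy above the separated molecules. The path started from a single initial conformer.

Now I go on to free energy. The treatment after Grimme places each vibration's entropy between that of a harmonic oscillator and that of a free rotor, the softer vibration standing closer to the rotor, while zero-point energy and enthalpy stay harmonic. In free energy (298 K and 1 atm, low modes after Grimme), the barrier counted from the isolated molecules lies 15.3 kcal/mol above its value in electronic energy. Next comes a barrier that comes to 35.9 kcal/mol in free energy above the separated molecules.

Now the zero. I have taken the molecules apart; the two partners can also be counted as one bound pair. Back to the bare electronic energy. There this step shows a barrier that comes to 26.1 kcal/mol in electronic energy above the complex of the two partners. From the complex of the two partners the electronic barrier is 5.5 kcal/mol higher than from the isolated molecules.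

One number remains. The saddle point also carries a barrier that comes to 27.6 kcal/mol in free energy above the two partners' complex. The potential stands in for ωB97M-V/def2-TZVPD.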